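`C[N:8]([CH:3]=O)[C:9](O)=[O:2]`

As drawn, both reactants carry a methyl group, a carboxylic acid carbon C9 and an acyl carbon C3 on one nitrogen, N8. In `C[N:8]([CH:3]=O)[C:9](O)=[O:2]` the acyl carbon bears a hydrogen; in `C[N:8]([C:9](O)=[O:2])[C:3](N)=O` it bears an amino group. Nothing else is changed. The varied group therefore sits directly on a reacting atom. The step itself is written `C[N:8]([CH:3]=O)[C:9](O)=[O:2]>>C/[N:8]=[C:9](\O)[O:2][CH:3]=O`. The new bond C3-O2 forms and N8-C3 breaks, and the reacting atoms N8, C3, O2 and C9 make up a ring of four atoms at the transition state.

From the structures alone, the forecaster reasoned that the height of the climb would depend on how readily C3 accepts the incoming oxygen. A formyl carbon was expected to be an open and willing target. The forecaster argued that an amino group would feed electron density into the carbonyl of C3, and that conjugation in the reactant would have to be partly given up on the way. The forecaster concluded that the hydrogen member should be the easier case, with a clear gap between the two.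

For what follows, energies are given in electronic energy at ωB97M-V/def2-TZVP//B3LYP-D3(BJ)/def2-SVP in the gas phase, unless something else is named, and a barrier is counted from the minimum at the reactant end of the path. On the order of the two members, the blind forecast that the hydrogen member would have the lower barrier holds: the barrier in electronic energy above the minimum at the reactant end of the path at ωB97M-V/def2-TZVP//B3LYP-D3(BJ)/def2-SVP in the gas phase for the amino member, 55.3 kcal/mol, is higher than that for the hydrogen member, 39.7 kcal/mol. From one member to the other, the calculation gives that the barrier in electronic energy above the minimum at the reactant end of the path at ωB97M-V/def2-TZVP//B3LYP-D3(BJ)/def2-SVP in the gas phase of the amino member lies 15.6 kcal/mol above that of the hydrogen member.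

The transition states can then be set side by side; charges are IAO charges and bond orders are Wiberg bond orders in the IAO basis, at B3LYP-D3(BJ)/def2-SVP. The group stands on C3, and the bond to ask about next is the forming one. In the calculation, C3-O2 has covered 52% of the way to its product bond order at the transition state of the hydrogen member, while C3-O2 has covered 47% of the way to its product bond order at the transition state of the amino member. For the breaking bond, the share of its change in bond order that N8-C3 has made at the transition state of the hydrogen member, 62%, and that at the transition state of the amino member, 61%, are about the same. As to position along the path, the transition state is central in both members. The charges on the reacting atoms come next, beginning with the substituted carbon: the charge on C3 at the transition state of the hydrogen member, 0.39 e, is more negative than that at the transition state of the amino member, 0.57 e. At the departing nitrogen, the charge on N8 at the transition state of the amino member, -0.35 e, is more negative than that at the transition state of the hydrogen member, -0.31 e. At the attacking oxygen, the charge on O2 at the transition state of the amino member, -0.48 e, is more negative than that at the transition state of the hydrogen member, -0.45 e. Where the step ends is also part of the comparison: the reaction energy in electronic energy between the minima at the two ends of the path at ωB97M-V/def2-TZVP//B3LYP-D3(BJ)/def2-SVP in the gas phase for the hydrogen member, 19.7 kcal/mol, is lower than that for the amino member, 26.5 kcal/mol. On the size of the gap, the blind forecast of 5.0 kcal/mol for the gap by which the hydrogen member would lie below the other, both barriers taken in electronic energy above the minimum at the reactant end of the path at ωB97M-V/def2-TZVP//B3LYP-D3(BJ)/def2-SVP in the gas phase, came out 10.6 kcal/mol too small.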